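`C[S-:3].C1CC[CH:6]([Br:9])C1`

Look at the two drawn molecules the way the forecaster did, with nothing but the structures in hand. The forecaster thought at once of a substitution in which the sulfur anion would come in opposite the bromine and bromide would depart. You can read the frame of that off the drawing yourself. One molecule is a small anion with a methyl group on a negatively charged sulfur, S3. The other is a five-membered carbon ring with a bromine, Br9, on one ring carbon, C6. On the product side S3 is bonded to C6 and bromide stands alone. The bond S3-C6 forms and the bond C6-Br9 breaks. To fix the names for the rest of the hour: partner A is `C[S-:3]`, which bears S3, and partner B is `[Br:9][CH:6]1CCCC1`, which bears C6 and Br9.

How high did the forecaster think the climb would be? It reasoned that the attacked carbon is a secondary one, with two ring methylene neighbours that should get somewhat in the way of the incoming sulfur. The forecaster judged that a five-membered ring could flatten a little at the reacting carbon, so the cost of this was expected to stay small. It thought that a soft, polarizable sulfur anion should pair well with a carbon-bromine bond, and that bromide should leave readily. The forecaster argued that the medium would steady the concentrated charge of the free anion more than the spread-out charge of the transition state, which it thought would add to the barrier. It also assumed an entropic price for bringing two molecules together. From these thoughts the forecaster inferred its value for the barrier.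

And the geometry? The forecaster reasoned that both changing bonds are long ones by nature. It pictured each of them as stretched by a comparable fraction from its resting length, and from this it guessed its two distances. The transition state was therefore expected to be central.

Now to the calculation, geometry first. What does the breaking bond look like where the path begins? The optimised reactant has C6-Br9 at 2.03 Å at the reactant end of the path. At the saddle point you find C6-Br9 at 2.52 Å at the transition state. The forecast of 2.40 Å for C6-Br9 was 0.12 Å too short, which counts as a hit. Turn next to the sulfur. The computed structure places S3-C6 at 2.93 Å, while the finished bond shows S3-C6 at 1.83 Å at the product end of the path. On that distance, the blind forecast of 2.50 Å for S3-C6 at the transition state was 0.43 Å too short. One more feature of the geometry deserves a look: the three reacting atoms make an angle S3-C6-Br9 of 151° at the transition state.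

How far have the bonds come by then? A convention is needed before you read such numbers: by bond order is meant the Wiberg bond order in the IAO basis, by charge the IAO charge, at B3LYP-D3(BJ)/ma-def2-SVP (with p functions on hydrogen). With that settled, the saddle point has S3-C6 with a bond order of 0.25 at the transition state and C6-Br9 with a bond order of 0.47. Expressed as progress, S3-C6 has made 23% of its change in bond order, and C6-Br9 has made 48% of its change in bond order. You may also note that on average the two forming and breaking bonds stand at 36% of their change in bond order. Regarding the position along the path, the blind forecast that the transition state would be central does not hold: the saddle point is early.

Where does the negative charge sit meanwhile? On the sulfur the calculation finds a charge of -0.89 e on S3 at the reactant end of the path and a charge of -0.70 e on S3 at the transition state. The bromine carries a charge of -0.20 e on Br9 at the reactant end of the path and a charge of -0.62 e on Br9 at the transition state.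

What remains is the energy, and here too a convention comes before the number: what follows is free energy (harmonic, 1 M) at ωB97X-D/def2-TZVP on geometries from B3LYP-D3(BJ)/ma-def2-SVP (with p functions on hydrogen) in a conductor-like polarizable continuum model of acetonitrile wherever nothing else is named, with each barrier counted from the separated molecules; the geometries were optimised in that medium too. For the reaction as a whole you get a reaction energy in free energy (harmonic, 1 M) between the separate, relaxed molecules of the two sides at ωB97X-D/def2-TZVP//B3LYP-D3(BJ)/ma-def2-SVP (with p functions on hydrogen) in a conductor-like polarizable continuum model of acetonitrile that comes to -35.6 kcal/mol. And how high is the climb to the saddle point? The computed answer is a barrier in free energy (harmonic, 1 M) above the separated molecules at ωB97X-D/def2-TZVP//B3LYP-D3(BJ)/ma-def2-SVP (with p functions on hydrogen) in a conductor-like polarizable continuum model of acetonitrile that comes to 18.8 kcal/mol. Set against this number, the blind forecast of 20.0 kcal/mol for the barrier in free energy (harmonic, 1 M) above the separated molecules at ωB97X-D/def2-TZVP//B3LYP-D3(BJ)/ma-def2-SVP (with p functions on hydrogen) in a conductor-like polarizable continuum model of acetonitrile was 1.2 kcal/mol too high, which counts as a hit.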